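`C[C:6](=O)[O:4]/[CH:9]=[CH:1]\[CH:5]=[N:3]\C1OCCO1`

Let me read the drawing. An acetyl group sits on O4. O4 sits on C9, and C9 is double-bonded to C1. C1 is joined to C5, and C5 is double-bonded to N3. N3 carries a ring through one of its carbons. That ring has five atoms, two of them oxygen. C6 hangs on O4 at one end of this chain, and N3 stands at the other end.

Here is the step as drawn: `C[C:6](=O)[O:4]/[CH:9]=[CH:1]\[CH:5]=[N:3]\C1OCCO1>>C[C:6](=O)[N:3](C1OCCO1)/[CH:5]=[CH:1]\[CH:9]=[O:4]`.

The step drawn here, read from left to right, is a 1,5-shift of an acyl group from oxygen to nitrogen.

I list what must change. N3-C6 forms. O4-C6 breaks. C5-C1 rises to a double bond, and C9-O4 rises to a double bond. N3-C5 drops to a single bond, and C1-C9 drops to a single bond.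

I set the blind forecast down next. The forecaster reasoned that N3 would add to C6 as a nucleophile. The forecaster argued that an acyl substitution would prefer a tetrahedral-like arrangement at C6. N3-C6 should therefore form ahead of the loss of O4-C6. The forecaster assumed that this tetrahedral region would be no true minimum. The forecaster pictured one transition state with two recognizable stages, addition and then elimination. The forecaster judged that the transition state would be central because the rearrangement at C6 would be only partly advanced at the energy peak. The forecaster guessed a barrier from a decent nucleophile and a good leaving group in a neutral substitution.

Now I follow the path. I need the convention in place. The level is B3LYP-D3(BJ)/def2-SVP in the gas phase and the energies are given in electronic energy, unless something else is named; a barrier is counted from the minimum at the reactant end of the path. The charges are IAO charges and the bond orders are of Wiberg's kind, in the IAO basis.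

My eye goes to N3-C6 and O4-C6. 2% into the stretch of the path in which the bonds change, the electronic energy at B3LYP-D3(BJ)/def2-SVP in the gas phase stands at 2.6 kcal/mol above the minimum at the reactant end of the path; N3-C6 is 2.48 Å long (bond order 0.06), O4-C6 is 1.40 Å long (0.93).

Where does the transition state lie? The transition state comes at 54% of the stretch of the path in which the bonds change. I check N3-C6 and O4-C6 at that spot. 54% into the stretch of the path in which the bonds change, the electronic energy at B3LYP-D3(BJ)/def2-SVP in the gas phase stands at 9.6 kcal/mol above the minimum at the reactant end of the path; N3-C6 is 1.87 Å long (bond order 0.46), O4-C6 is 1.61 Å long (0.62).

How high is the climb? The calculation gives a 12.7 kcal/mol barrier in electronic energy above the minimum at the reactant end of the path at ωB97M-V/def2-TZVP//B3LYP-D3(BJ)/def2-SVP in the gas phase. The optimised path has a 9.6 kcal/mol barrier in electronic energy above the minimum at the reactant end of the path at B3LYP-D3(BJ)/def2-SVP in the gas phase. The blind forecast of 27.0 kcal/mol for the barrier in electronic energy above the minimum at the reactant end of the path at B3LYP-D3(BJ)/def2-SVP in the gas phase lies 17.4 kcal/mol over the calculated value.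

How far have the bond changes come at that saddle point? The blind forecast that the transition state would be central holds: judged by how far the bond changes have come at the transition state, 45% on average (under 40% early, over 60% late), the transition state is central; the per cent of the stretch says where it lies on the way, which is another measure.

Do the bonds change in stages? The blind forecast that the path would run in two stages does not hold: along the path the bonds change in one stage.

On the sequence of the two drawn bonds, the forecast that N3-C6 would change before O4-C6 along the path has the numbers leaning in its favour: the changes in bond order up to the transition state put N3-C6 ahead, though it does not lead by enough on every measure for a firm call.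

At 54% of the stretch of the path in which the bonds change the path is not yet at its end: the energy there lies 12.5 kcal/mol above the minimum at the product end of the path. The whole step has a -2.9 kcal/mol reaction energy in electronic energy between the minima at the two ends of the path at B3LYP-D3(BJ)/def2-SVP in the gas phase.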